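Read the groups off the drawing: `CO[c:5]1[cH:2][cH:7]o[cH:8]1.CC/[CH:1]=[N:9]/C>>CC[C@@H:1]1[C@@H:7]2O[C@@H:8]([C:5](OC)=[CH:2]2)[N:9]1C`. On the left, the five-membered ring carries a methoxy group on C5, and C5 is bonded to C8, one of the two carbons beside the ring oxygen. The other carbon beside that oxygen, C7, carries a hydrogen, and C2 stands between it and C5. The partner has an ethyl group on C1 and a methyl group on N9, with a double bond joining these two atoms.

On the right, C7-C1 and C8-N9 are new bonds, and the ring oxygen bridges C7 and C8. C1-N9 drops to a single bond, C7-C2 and C5-C8 drop to single bonds, and C2-C5 rises to a double bond.

The step drawn here, read from left to right, is a hetero-Diels-Alder reaction of a diene with a heterodienophile.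

The saddle point and the minima on both sides were optimised at B3LYP-D3(BJ)/def2-SVP, and each other level here is a single point on those structures. At the saddle point the reacting atoms form a ring of six atoms, and the arrangement is exo. How high is the barrier, level by level? Does the balance between the two sides keep its sign? How far do the other levels stand from the level of the optimisation?

For the numbers, the setting, unless another is named: electronic energy, B3LYP-D3(BJ)/def2-SVP, the gas phase, with a barrier measured from the separated molecules. The calculation arrives at a barrier of 23.9 kcal/mol at B3LYP-D3(BJ)/def2-SVP in the gas phase, in electronic energy, above the separated molecules. Next comes a barrier of 33.2 kcal/mol at B3LYP/def2-SVP//B3LYP-D3(BJ)/def2-SVP in the gas phase, in electronic energy, above the separated molecules. A third level gives a barrier of 25.2 kcal/mol at M06-2X/6-311+G(d,p)//B3LYP-D3(BJ)/def2-SVP in the gas phase, in electronic energy, above the separated molecules.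

Now the balance between the two sides of the step. The optimised structures give a -4.9 kcal/mol reaction energy at B3LYP-D3(BJ)/def2-SVP in the gas phase, in electronic energy, between the separate, relaxed molecules of the two sides. Next stands a 4.3 kcal/mol reaction energy at B3LYP/def2-SVP//B3LYP-D3(BJ)/def2-SVP in the gas phase, in electronic energy, between the separate, relaxed molecules of the two sides. The third entry is a -8.5 kcal/mol reaction energy at M06-2X/6-311+G(d,p)//B3LYP-D3(BJ)/def2-SVP in the gas phase, in electronic energy, between the separate, relaxed molecules of the two sides.

Back to the barrier, with the level of the optimisation as the reference: in electronic energy in the gas phase, the change from B3LYP-D3(BJ)/def2-SVP to B3LYP/def2-SVP//B3LYP-D3(BJ)/def2-SVP raises the barrier, counted from the separated molecules, by 9.3 kcal/mol. Taking the remaining level in turn, in electronic energy in the gas phase, the change from B3LYP-D3(BJ)/def2-SVP to M06-2X/6-311+G(d,p)//B3LYP-D3(BJ)/def2-SVP raises the barrier, counted from the separated molecules, by 1.3 kcal/mol.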